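Look at the reacting atoms in `Cl[C:4]#[N+:2][O-:6].C[CH:9]=[S:8]>>C[C@@H:9]1[O:6][N:2]=[C:4](Cl)[S:8]1`: a chlorine sits on C4, and a methyl group and a hydrogen sit on C9. As drawn, from left to right, this step is a 1,3-dipolar cycloaddition of a nitrile oxide to a thiocarbonyl group.

What are the molecules? On the left, `[O-:6][N+:2]#[C:4]Cl` is the nitrile oxide: C4 is triple-bonded to N2, which bears the formal plus charge, and O6 bears the formal minus charge. Beside it, `C[CH:9]=[S:8]` holds the thiocarbonyl group, with C9 double-bonded to S8. On the right you find one molecule, `C[C@@H:9]1[O:6][N:2]=[C:4](Cl)[S:8]1`, a ring of five atoms running O6, N2, C4, S8, C9, with no formal charges. Which bonds are new? Two bonds form, C4-S8 and O6-C9. Which are gone? None as drawn: C4-N2 is a double bond in the ring, and S8-C9 drops to a single bond. C9 is a stereocentre in the ring, drawn as one configuration.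

A reaction energy is the difference between the separate, relaxed molecules of the two sides; the two levels differ in how the energy is computed, not in the structures: the geometries are those of B3LYP-D3(BJ)/def2-SVP; the energies are electronic, in the gas phase. This step's reaction energy is -44.0 kcal/mol at B3LYP/def2-SVP and -49.8 kcal/mol at B3LYP-D3(BJ)/def2-SVP; that is a shift of -5.8 kcal/mol. Among the 71 steps counted for this class, shifts run from -7.9 kcal/mol to -5.3 kcal/mol in eight cases of ten, with a median of -6.8 kcal/mol; this step is among those counted and lies inside that span. As to a further step of the class, the reaction energy at B3LYP-D3(BJ)/def2-SVP is estimated as the one at B3LYP/def2-SVP less 6.8 kcal/mol, usually to within 1.5 kcal/mol, as far as that span reaches from the median; it is the shift's spread that the margin measures: how near either level comes to the true value is another matter. This step by the rule: -44.0 kcal/mol less 6.8 kcal/mol comes to -50.8 kcal/mol, where B3LYP-D3(BJ)/def2-SVP gives -49.8 kcal/mol, 1.0 kcal/mol away, inside the margin.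

How often such an estimate holds was counted on some computed cases of the class; for further cases it may hold less often.

B3LYP-D3(BJ)/def2-SVP puts this step's reaction energy too high: on the same geometries ωB97M-V/def2-TZVP gives -57.8 kcal/mol.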